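The reactant side holds two molecules: an imine whose carbon-nitrogen double bond carries two methyl groups on carbon, and a cis alkene with one amino group on each olefinic carbon. The whole change is `C[C:6](C)=[NH:4].N/[CH:3]=[CH:7]\N>>C[C:6]1(C)[NH:4][CH:7](N)[CH:3]1N`. Two bonds form, C6-C3 and N4-C7, closing a saturated four-membered ring of three carbons and one nitrogen. In the calculation, where the path begins, the two partners lie side by side in one complex.

In the order reactant end of the path, transition state, product end, the bonds that change have these Wiberg orders (IAO basis, at B3LYP-D3(BJ)/def2-SVP): C6-C3 0.00, 0.47, 0.94; N4-C7 0.00, 0.21, 0.98; C7-C3 1.76, 1.08, 0.95; C6-N4 1.91, 1.28, 0.97. C6 is the imine carbon with the two methyl groups, C3 and C7 are the two alkene carbons, and N4 is the imine nitrogen; among the bonds that form or break the one furthest along at the transition state is C6-C3, which forms, at 50% of its change in bond order; the one least far along is N4-C7, which forms, at 22%.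

Again reactant end, transition state, product end of the path: the labelled atoms' IAO charges, at B3LYP-D3(BJ)/def2-SVP, in e: C3 -0.16, -0.22, -0.01; C7 -0.04, 0.16, 0.10; N4 -0.45, -0.71, -0.45; C6 0.22, 0.26, 0.15. N4 carries one hydrogen throughout and is bonded to C6 on the reactant side, to C6 and C7 in the ring. The computed charges show that at the transition state N4 is more negative than at the reactant end of the path, by 0.26 e, and than at the product end, by 0.26 e. C7 is the alkene carbon that bonds to this nitrogen, and it keeps its own amino group and its hydrogen. By the computed charges, the largest shift toward positive charge among the labelled atoms on the way to the transition state is C7's: 0.20 e. Taken together, the labelled atoms bear more charge, whatever its sign, at the transition state than at either end of the path. The Wiberg orders of an atom's own changing bonds, summed at the reactant end of the path, then at the transition state, then at the product end: N4 (N4-C7 and C6-N4): 1.91, 1.49, 1.95, with its lowest value at the transition state; C7 (N4-C7 and C7-C3): 1.76, 1.29, 1.93, with its lowest value at the transition state. Of every 100 labelled atoms, in the steps computed for this set as this one was, that have two or more changing bonds and are more negative at the transition state than at either end of the path, the sum of these bonds' orders is lowest at the transition state, by 0.10 or more against both ends, in 95, neither lowest nor highest by that much in 5, and highest in 0; N4 is one of the 95 with the lowest sum at the transition state. For the ring closure between the imine and the diaminoalkene the calculation gives a barrier in electronic energy above the separated molecules at ωB97M-V/def2-TZVP//B3LYP-D3(BJ)/def2-SVP in the gas phase that comes to 52.3 kcal/mol.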